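What happens to the allyl chain on this ether, and how high is the climb?

Start with the drawing, read from left to right: `c1ccc(-[c:9]2ccc[c:2]([O:4][CH2:7][CH:6]=[CH2:3])[cH:8]2)cc1>>C1=C[C:2](=[O:4])[C@@H:8]([CH2:3][CH:6]=[CH2:7])[C:9](c2ccccc2)=C1`. On the left, O4 sits on the ring carbon C2 and carries the chain C7, C6, C3, with a double bond between C6 and C3. Next to C2 stands C8, a ring carbon that bears a hydrogen, and the neighbouring ring atom C9 bears the phenyl group. Now compare the right side. C8-C3 forms and O4-C7 breaks. C2-O4 rises to a double bond, C7-C6 rises to a double bond, and C6-C3 drops to a single bond. The chain is now joined to the ring through C3, C8 keeps its hydrogen, and C2 is a carbonyl carbon.

The step drawn here, read from left to right, is a Claisen-type [3,3]-sigmatropic rearrangement of an allyl vinyl or allyl aryl ether, sulfide or amine.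

What would one expect from these structures alone? The forecaster reasoned that the ring would have to give up its benzene character, and it expected that to be the main cost. The forecaster judged that the boat arrangement would add to the cost. It expected the phenyl group on C9 to push the barrier up a little further. The forecaster reasoned that the growing carbonyl at C2 would help O4-C7 to break, so that this bond should run ahead of C8-C3. It argued that both changes would belong to one concerted event with no intermediate. The forecaster judged that a product less stable than the reactant should put the transition state roughly midway.

Now for the calculation, and two conventions for our walk along the path: unless something else is named, an energy here is an electronic energy at B3LYP-D3(BJ)/def2-SVP in the gas phase and a barrier is counted from the minimum at the reactant end of the path, and the bond orders are of Wiberg's kind, in the IAO basis and the charges are IAO charges. The path computed for this step runs through the boat saddle point.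

Keep your eye on C8 and C3, and on O4 and C7: 4% of the way along the stretch of the path in which the bonds change, the electronic energy at B3LYP-D3(BJ)/def2-SVP in the gas phase lies 16.6 kcal/mol above the minimum at the reactant end of the path; C8-C3 measures 2.66 Å (bond order 0.03), O4-C7 measures 1.54 Å (0.85).

Where does the transition state lie on this stretch? 54% of the stretch of the path in which the bonds change lies before the transition state. The blind forecast that the transition state would be central holds: at the transition state the two forming and breaking bonds stand, on average, at 54% of their change in bond order; under 40% counts as early and over 60% as late, so it is central; the per cent of the stretch measures something else, the place on the way.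

How high is the top of the climb? The calculation puts it at a barrier of 43.6 kcal/mol above the minimum at the reactant end of the path, in electronic energy at ωB97M-V/def2-TZVP//B3LYP-D3(BJ)/def2-SVP in the gas phase. For the path itself, the figure is a barrier of 36.5 kcal/mol above the minimum at the reactant end of the path, in electronic energy at B3LYP-D3(BJ)/def2-SVP in the gas phase. The blind forecast of 36.0 kcal/mol for the barrier in electronic energy above the minimum at the reactant end of the path at B3LYP-D3(BJ)/def2-SVP in the gas phase proved 0.5 kcal/mol too low, which counts as a hit.

And do C8-C3 and O4-C7 change together or one after the other? The blind forecast that O4-C7 would change before C8-C3 along the path holds: along the path C8-C3 lags behind O4-C7. Each bond has its own mark on the stretch: O4-C7 has made half of its change by 37% of the stretch of the path in which the bonds change, and C8-C3 has made half of its change by 64% of that stretch.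

How many stages does the path show? The blind forecast that the path would run in one stage holds: along the path the bonds change in one stage.

Now return to C3 and C8, and to O4 and C7: 98% of the way along the stretch of the path in which the bonds change, the electronic energy at B3LYP-D3(BJ)/def2-SVP in the gas phase lies 22.4 kcal/mol above the minimum at the reactant end of the path; C8-C3 measures 1.69 Å (bond order 0.86), O4-C7 measures 2.53 Å (0.03).

The point at 98% of that stretch is not the path's end: its energy stands 12.5 kcal/mol above the minimum at the product end of the path. The whole step carries a 9.9 kcal/mol reaction energy between the minima at the two ends of the path, in electronic energy at B3LYP-D3(BJ)/def2-SVP in the gas phase.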